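Here is the reaction on the board, so keep your eye on the labels: `Fc1ccccc1[CH2:8][OH:4].C/[CH:2]=[N:6]/C>>Fc1ccccc1[CH:8]=[O:4].C[CH2:2][NH:6]C`. As drawn, from left to right, this step is an uncatalysed transfer of two hydrogens from an alcohol to an imine.

Start with the bonds you have to make and break. H8-C8 breaks and O4-H4 breaks, both on the alcohol side. H8-C2 forms and H4-N6 forms, both on the imine side. That makes two bonds broken and two formed. What about the pairs of heavy atoms? They stay joined: C8-O4 rises to a double bond, and C2-N6 drops to a single bond.

Which hydrogen ends up where? H4 starts on oxygen O4 and ends on nitrogen N6. H8 starts on carbon C8 and ends on carbon C2.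

Now look at the molecules themselves. What is the alcohol? You have a benzene ring of six carbons with a fluorine on one ring carbon. On the neighbouring ring carbon stands C8, which carries two hydrogens, H8 and an unlabelled one, and the hydroxyl oxygen O4, which carries H4. The unnamed hydrogen stays where it is. And the imine? C2 carries a methyl group and one hydrogen and is double-bonded to N6, which carries a second methyl group and no hydrogen. Neither the ring, its fluorine nor either methyl group has a bond on your list of changes.

What is new in the products? The aldehyde `[O:4]=[CH:8]c1ccccc1F` has a carbonyl group at C8, which now bears the ring and one hydrogen. In the amine `C[CH2:2][NH:6]C`, N6 now bears a hydrogen, and C2 is the methylene carbon of an ethyl group.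

B3LYP-D3(BJ)/def2-SVP, gas phase, for energies, geometries and harmonic frequencies alike; in this class two molecules meet at the saddle point, and both barriers count from the separated molecules. The energy that vibrations keep at absolute zero, the zero-point energy, differs between starting point and saddle point: that difference is added. The barrier goes from 15.6 kcal/mol in electronic energy to 14.0 kcal/mol with zero-point energy: by -1.6 kcal/mol. Over 76 counted reactions of the class: a median of -1.3 kcal/mol, -2.0 kcal/mol to -0.7 kcal/mol for four in five. For a further reaction of the class: its electronic barrier less 1.3 kcal/mol, margin 0.7 kcal/mol: enough in at least four of five counted reactions. 15.6 kcal/mol less 1.3 kcal/mol leaves 14.3 kcal/mol; computed: 14.0 kcal/mol; the gap, 0.3 kcal/mol, lies inside the margin. B3LYP-D3(BJ)/def2-SVP puts this step's electronic barrier too low: on the same geometries ωB97M-V/def2-TZVP gives 26.0 kcal/mol.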